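Groups on the reacting atoms, straight from the drawing: `CC(=O)[N-:3]/[N+:8](C)=[N:2]/C.c1coc([C:6]#[CH:9])c1>>CC(=O)[N:3]1[N:8](C)[N:2](C)[C:6](c2ccco2)=[CH:9]1`. One molecule is a chain of three nitrogens. End atom N3 carries the acetyl group and a formal negative charge. The middle atom N8 carries a methyl group and a formal positive charge. The other end atom, N2, carries a methyl group and is double-bonded to N8. The other molecule is a furan with a carbon-carbon triple bond on the ring carbon next to the ring oxygen. C6 is the alkyne carbon attached to the furan, and C9 is the alkyne end carbon, with one hydrogen on it.

Two bonds form between the molecules: N2-C6 joins the methyl-bearing end nitrogen to the furan-bearing carbon, and N3-C9 joins the acetyl-bearing end nitrogen to the hydrogen-bearing carbon. N2-N8 drops to a single bond and C6-C9 drops to a double bond. No bond breaks. The product has a new ring of five atoms, three nitrogens in a row and two carbons. Each of these nitrogens now has three single bonds and no formal charge. The ring double bond lies between C6, with the furan on it, and C9, with its hydrogen.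

This reaction's class has a card (the numbers of one class's reactions, counted together), which rests on 46 reactions of our own computing; each is, as drawn, a 1,3-dipolar cycloaddition of an azimine to an alkyne; all of them pair an azimine that bears methyl groups on its middle nitrogen and one end nitrogen and a group on the other, with a terminal alkyne; for each the path counted is the one that bonds the substituted carbon of the alkyne to the methyl-bearing end nitrogen of the dipole; each holds 15 to 19 non-hydrogen atoms in all. The level is ωB97M-V/def2-TZVP//B3LYP-D3(BJ)/def2-SVP in the gas phase, the energies are electronic, and a barrier counts from the separated molecules. With 13.3 kcal/mol as their median, eight of ten of the card's barriers fall between 10.8 kcal/mol and 17.9 kcal/mol. The card checks itself: one member is left out and estimated by the median of the rest, and so each in turn; the mean miss is 2.4 kcal/mol, and for 48% of the members the estimate comes within two kcal/mol. The card's estimate for this reaction, made without it, comes to 13.3 kcal/mol. This reaction's barrier from the calculation itself is 13.0 kcal/mol. Among the card's barriers this one lies inside the span that holds eight of ten. The estimate stands 0.3 kcal/mol too high, which is smaller than the 2.4 kcal/mol that the card errs by on the mean. At the saddle point, the card has N2-C6 between 2.08 Å and 2.27 Å in eight of ten reactions and estimates 2.13 Å; calculated: 2.35 Å; the card has N3-C9 between 2.05 Å and 2.25 Å in eight of ten reactions and estimates 2.16 Å; calculated: 2.00 Å. The estimate has the two forming bonds equally long to within 0.03 Å; in the calculation N2-C6 is the longer.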